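The forecaster's first thought went to the two new bonds in this step: `C[N:6]=[N+:9]=[N-:8].N#CC[C:1]1=[CH:7]CCCC1>>C[N:6]1[N:9]=[N:8][C@@:1]2(CC#N)CCCC[C@@H:7]12`. The step drawn here, read from left to right, is a 1,3-dipolar cycloaddition of an azide to an alkene. To keep the players apart, note that partner A is `C[N:6]=[N+:9]=[N-:8]`, which bears N6, N8 and N9, and partner B is `N#CC[C:1]1=[CH:7]CCCC1`, which bears C1 and C7.

What can you read off the drawing? N9 is the central nitrogen of the chain, N6 carries the methyl group, and N8 stands at the free end. The double bond of partner B joins C1 and C7 inside a six-membered ring. C1 carries the cyanomethyl group and C7 carries one hydrogen. Two bonds form, N6-C7 and N8-C1. The product has a new five-membered ring fused to the six-membered one.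

How would you go on from there? The forecaster thought that both bonds would form in one transition state. Which of them should be the longer there? The forecaster reasoned that a quaternary center being built at C1 would hold back N8-C1. N6-C7 should then be the shorter of the two at the saddle point.

How high should the barrier be? The forecaster judged that the cyanomethyl group would polarize the double bond only weakly through its saturated carbon. It reasoned that bending partner A and twisting partner B would be the main costs. The forecaster argued that the addition would also pay for lost translational and rotational freedom, even from a complex. It thought that three substituents on the double bond would make the addition slower than for a simple alkene. It concluded that the barrier would be that of a slow reaction.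

And the look of the transition state? The forecaster concluded that the transition state would be central.

Now to the calculation. The setting, unless another is named: free energy (harmonic, 1 atm), ωB97M-V/def2-TZVP//B3LYP-D3(BJ)/def2-SVP, the gas phase, with a barrier measured from the complex of the two partners. What does it cost to bring each partner into shape? The electronic distortion energy of partner B at B3LYP-D3(BJ)/def2-SVP in the gas phase, 10.7 kcal/mol, is smaller than that of partner A, 24.1 kcal/mol. Against that stands an electronic interaction energy of -21.5 kcal/mol between the two distorted partners at the transition state at B3LYP-D3(BJ)/def2-SVP in the gas phase. Next comes a 13.4 kcal/mol barrier in electronic energy above the separated molecules at B3LYP-D3(BJ)/def2-SVP in the gas phase. And the number you have been waiting for? The step has a 29.7 kcal/mol barrier in free energy (harmonic, 1 atm) above the complex of the two partners at ωB97M-V/def2-TZVP//B3LYP-D3(BJ)/def2-SVP in the gas phase. The blind forecast of 31.0 kcal/mol for the barrier in free energy (harmonic, 1 atm) above the complex of the two partners at ωB97M-V/def2-TZVP//B3LYP-D3(BJ)/def2-SVP in the gas phase lies 1.3 kcal/mol over the calculated value and counts as a hit. The step as a whole comes with a reaction energy of -17.3 kcal/mol in free energy (harmonic, 1 atm) between the minima at the two ends of the path at ωB97M-V/def2-TZVP//B3LYP-D3(BJ)/def2-SVP in the gas phase.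

Now the geometry. How long are the forming bonds? The optimised structure has an N6-C7 distance of 2.14 Å at the transition state. The forecast of 2.18 Å for N6-C7 is 0.04 Å longer than the calculated value and counts as a hit. At C1 the calculation finds an N8-C1 distance of 2.13 Å. The forecast of 2.40 Å for N8-C1 is 0.27 Å longer than the calculated value.

What motion carries you across the saddle point? It has a single imaginary frequency of 416i cm-1. Of the stretching of the two forming bonds in the imaginary mode, N6-C7 makes up 42%; of the stretching of the two forming bonds in the imaginary mode, N8-C1 makes up 58%.

Before you look at the electrons, fix the terms: the bond orders are of Wiberg's kind, in the IAO basis and the charges are IAO charges, at B3LYP-D3(BJ)/def2-SVP. Which way does the charge run? The gap from the HOMO of partner B to the LUMO of partner A at B3LYP-D3(BJ)/def2-SVP, 6.1 eV, is smaller than the gap from the HOMO of partner A to the LUMO of partner B at B3LYP-D3(BJ)/def2-SVP, 7.1 eV. Partner A has taken up 0.05 e of charge at the transition state, and partner B has given up 0.05 e of charge at the transition state.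

How far have the bonds come? The calculation puts them at a bond order of 0.35 for N6-C7 at the transition state and a bond order of 0.36 for N8-C1. The old bonds of the partners stand at a bond order of 1.44 for N6-N9, a bond order of 1.48 for C7-C1 and a bond order of 2.06 for N9-N8. N6-C7 has made 36% of its change in bond order, and N8-C1 has made 37% of its change in bond order. On average the two forming bonds stand at 37% of their change in bond order, with a synchronicity of 0.98 at the transition state. So where on the path does the saddle point stand? The blind forecast that the transition state would be central does not hold: the saddle point is early.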